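What does this amino aldehyde turn into when its four-carbon chain comes apart, and what does the barrier of that step come to?

Take the groups on the reacting atoms in `N[C@@H:7]([CH:8]=O)[C@@H:1](O)[CH3:4]>>N/[CH:7]=[CH:1]/O.O=[CH:8][CH3:4]`: C7 carries the amino group and a hydrogen, C8 next to it is the aldehyde carbon, C1 on the other side of C7 carries the hydroxyl group and a hydrogen, and C4 on C1 is the methyl carbon. A carbon-carbon bond forms, two carbon-carbon bonds break and a carbon-carbon single bond becomes a double bond: this pattern the step shares with the other members of its class, steps that start from one molecule, all from two public data sets, all recomputed at one level. For the class it counts which bonds change and which of them share an atom, nothing else in the molecule; no member has more than 10 non-hydrogen atoms.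

The starting molecule is a single chain of four carbons, running C4, C1, C7, C8, with stereocentres at C1 and at C7 as drawn. The methyl carbon C4 is the atom that changes partner: C1-C4 breaks and the new bond C4-C8 forms. C7-C8 breaks in the same step, and C1-C7 rises to a double bond. At the saddle point the reacting atoms C1, C4, C8 and C7 stand in a ring of four atoms. The products are acetaldehyde, with C8 now bearing C4, and an alkene whose new double bond carries the amino group on C7 and the hydroxyl group on C1, drawn trans.

In this class one molecule passes through the saddle point; its barriers here are measured from the minimum at the reactant end of the path, at B3LYP-D3(BJ)/def2-SVP, gas phase, on that level's own geometries and harmonic frequencies. The energy that vibrations keep at absolute zero, the zero-point energy, differs between starting point and saddle point: that difference is added to the electronic barrier. This step has an electronic barrier of 79.4 kcal/mol; with zero-point energy it stands at 77.5 kcal/mol: a correction of -1.9 kcal/mol. Over 406 counted steps of the class: a median correction of -2.8 kcal/mol, -3.8 kcal/mol to -2.0 kcal/mol for four in five; this step's correction lies over that range. The rule to carry over: electronic barrier less 2.8 kcal/mol gives the barrier with zero-point energy, within 1.0 kcal/mol for at least four in five counted steps. 79.4 kcal/mol less 2.8 kcal/mol leaves 76.6 kcal/mol; computed: 77.5 kcal/mol; the gap, 0.9 kcal/mol, lies inside the margin; the margin is the longer of that range's two sides from the median, so a step beyond the end nearer the median can still lie inside it.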